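`CO[C:5]1=[N:8][C@H:2](c2ccc(C)cc2)[CH2:1]1`

Groups first. The reactant is a four-membered ring with one double bond in it. C5 carries a methoxy group and is double-bonded to N8. C2 carries a para-tolyl group and one hydrogen. C1 is a plain methylene with two hydrogens, linking C2 back to C5, and N8 bears no substituent at all.

Written out, the step is `CO[C:5]1=[N:8][C@H:2](c2ccc(C)cc2)[CH2:1]1>>CO[C:5](/[N:8]=[CH:2]\c1ccc(C)cc1)=[CH2:1]`. As drawn, from left to right, this step is a four-electron ring opening of a 1-azetine.

Going through the two sides bond by bond: C1-C2 breaks. C1-C5 rises to a double bond. N8-C2 rises to a double bond. C5-N8 drops to a single bond. In the open chain the methoxy group still sits on C5 and the para-tolyl group on C2.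

Things to settle: how far has C1-C2 stretched at the transition state? Do the three other bonds keep pace with it? Does charge build up on either end of the breaking bond, given that one end carries the aryl ring and the other only hydrogens? How high is the climb, and where does the step end?

A note for later: by bond order is meant the Wiberg bond order in the IAO basis, by charge the IAO charge, at B3LYP-D3(BJ)/def2-SVP.

The optimised ring has C1-C2 at 1.57 Å at the reactant end of the path. The transition state has C1-C2 at 2.23 Å at the transition state. That same breaking bond shows C1-C2 with a bond order of 0.49, and C1-C2 has made 51% of its change in bond order. The other three bonds come in as C1-C5 with a bond order of 1.27, N8-C2 with a bond order of 1.30 and C5-N8 with a bond order of 1.46. The transition state is central, and the path has a single stage.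

Now the two ends of the breaking bond. The methylene end has C1 with a charge of -0.29 e at the reactant end of the path and C1 with a charge of -0.39 e at the transition state. The end with the aryl ring has C2 with a charge of 0.02 e at the reactant end of the path and C2 with a charge of 0.08 e at the transition state.

On to the energy. For all that follows, the level is ωB97X-D/def2-TZVP//B3LYP-D3(BJ)/def2-SVP in the gas phase and the energies are given in electronic energy, unless something else is named; a barrier is counted from the reactant at its lowest located minimum. Opening the ring costs a 42.9 kcal/mol barrier in electronic energy above the reactant at its lowest located minimum at ωB97X-D/def2-TZVP//B3LYP-D3(BJ)/def2-SVP in the gas phase.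

What does a continuum treatment of the surroundings do to that climb? Going from the gas phase to the SMD (solvation model based on density) continuum model of acetonitrile at B3LYP-D3(BJ)/def2-SVP, in electronic energy, raises the barrier, counted from the reactant at its lowest located minimum, by 1.2 kcal/mol. Alongside that, going from the gas phase to a conductor-like polarizable continuum model of acetonitrile at B3LYP-D3(BJ)/def2-SVP, in electronic energy, moves the barrier, counted from the reactant at its lowest located minimum, by 0.2 kcal/mol, which counts as about the same.

Last question, where the open chain ends up relative to the ring: the step closes with a reaction energy in electronic energy between the separate, relaxed molecules of the two sides at ωB97X-D/def2-TZVP//B3LYP-D3(BJ)/def2-SVP in the gas phase that comes to 7.8 kcal/mol.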